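Let us begin at the reactant end of the path, before any bond has started to change. What lies in front of you there? Two separate molecules, and the whole step reads `N#CC[N:5]=[N+:7]=[N-:6].N#C[CH:1]=[CH2:3]>>N#CC[N:5]1[N:7]=[N:6][C@@H:1](C#N)[CH2:3]1`. The step drawn here, read from left to right, is a 1,3-dipolar cycloaddition of an azide to an alkene.

Take the azide on its own, `N#CC[N:5]=[N+:7]=[N-:6]`. Its three nitrogens stand in a chain. N5 is the end that carries a substituent, N7 is the middle atom with the formal positive charge, and N6 is the other end with the formal negative charge. What sits on N5? A cyanomethyl group: a methylene carbon with a cyano group on it. N7 and N6 carry no substituent at all.

Now the alkene, `N#C[CH:1]=[CH2:3]`. C1 and C3 are joined by a double bond. C1 bears a cyano group and one hydrogen. C3 is a methylene end with two hydrogens. You are therefore looking at two different alkene carbons and two different azide ends, and the drawing tells you how they pair up.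

Which atoms meet? Read that from the product, `N#CC[N:5]1[N:7]=[N:6][C@@H:1](C#N)[CH2:3]1`. N5, the nitrogen with the cyanomethyl group, is bonded to C3, the methylene end. N6, the nitrogen with no substituent, is bonded to C1, the carbon with the cyano group. So N5-C3 forms and N6-C1 forms: two new bonds, each from an end of the azide to a carbon of the alkene.

What happens to the bonds already there? N5-N7 drops to a single bond. C3-C1 drops to a single bond. N7-N6 is drawn as a double bond on both sides of the arrow. No bond breaks outright, and the formal charges on N7 and N6 are gone in the drawn product. Both cyano groups appear on the product side just as they appear on the reactant side, one on C1 and one on the methylene carbon attached to N5.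

Between the two ends of the path lies the saddle point, where N5, N7, N6, C1 and C3 form a ring of five atoms. How far have the two new bonds come there, and where does this step stand among its like?

At B3LYP-D3(BJ)/def2-SVP in the gas phase: electronic energies, counted from the complex of the two partners; a bond's progress is the share made of its change in Wiberg bond order between the path's two ends. This step's barrier is 16.7 kcal/mol and its reaction energy -19.6 kcal/mol. The saddle point has N5-C3 at 2.05 Å (bond order 0.39) and N6-C1 at 2.26 Å (bond order 0.30). There the two forming bonds have come 36% of their way on the mean; in its class, 434 steps computed alike, the median is 35% and eight of ten lie between 26% and 39%: this step lies inside that span. Halved at the median of their reaction energies, -21.0 kcal/mol, these steps show a median of 34% at the saddle points of the more downhill half and of 37% in the other half: in this class the bonds have come less far at the saddle points of the more downhill steps; this step is of the less downhill half. Three classes, computed alike and ordered by their median reaction energies, each with that median and, behind it, the median of how far the bonds have come at its saddle points: a 1,3-dipolar cycloaddition of an azomethine imine to an alkyne, 57 steps: -58.7 kcal/mol, 24%; this step's class, 434 steps: -21.0 kcal/mol, 35%; a retro-Diels-Alder loss of an alkyne from a 7-oxanorbornadiene to a furan, 90 steps: +11.2 kcal/mol, 60%. On a next step of this step's class allow for 9 points to either side of the class's median: eight of ten or more of its steps lie within that; less far the more downhill that next step is.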